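Let us take this case the way a forecaster had to take it. What could the forecaster see? Only the two drawn structures, the list of bonds that change, and the question asked. What was hidden? Every number of the calculation.

Look at the structures yourself. The reactant is `NC(=O)[C:2]1([CH3:4])[CH2:6][CH:3]1N`, a three-membered ring made of C2, C3 and C6. C2 carries the methyl carbon C4 and the amide group, C3 carries the amino group, and C6 is the methylene member of the ring. The product is `NC(=O)[C:2](=[CH2:6])[CH:3](N)[CH3:4]`, an open chain. Set the two drawings side by side. The ring bond C3-C6 breaks. The bond C4-C2 breaks, and C3-C4 forms, so the methyl group sits on C3 in the product. C2-C6 rises to a double bond. The four reacting atoms make a ring of four at the transition state.

How did the forecaster argue toward a barrier? The forecaster reasoned that two strong carbon-carbon single bonds would have to be weakened at once. It reasoned that the migrating methyl group would bridge two carbons in an arrangement that should profit little from conjugation. The amide group and the amino group were expected to help somewhat, but the forecaster judged methyl to be a poor migrating group, so it expected the barrier to stay high.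

And the geometry? The forecaster pictured the ring bond as stretched though not wholly broken at the transition state. The new bond to the methyl carbon was expected to have closed in from its nonbonded distance, with the methyl group expected to bridge its two carbons almost evenly. The forecaster thought that the opening of the small ring and the conjugated alkene should make the product the more stable side, and it concluded that the transition state should be central.

Now the calculation. What do the distances look like? The saddle point shows 2.49 Å for C3-C6 and 1.81 Å for C4-C2 and 2.15 Å for C3-C4 at the transition state. So the methyl group bridges less evenly than the forecaster expected, sitting closer to C2 than to C3. For the bond orders you need a convention: the charges are IAO charges and the bond orders are of Wiberg's kind, in the IAO basis, at B3LYP-D3(BJ)/def2-SVP on the data set's geometries. The calculation gives a C3-C6 bond order of 0.16 at the transition state and a C3-C4 bond order of 0.27. How far has each bond changed? On the ring bond and the old methyl bond: C3-C6 has made 83% of its change in bond order, and C4-C2 has made 41% of its change in bond order. On the new bond: C3-C4 has made 27% of its change in bond order. The calculation also gives an overall figure: on average the three forming and breaking bonds stand at 50% of their change in bond order.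

Next the energies, and again a convention is needed: energies are given in electronic energy at B3LYP-D3/TZVP in the gas phase, unless something else is named, and a barrier is counted from the reactant as the data set optimised it on its own. The RGD1 data set gives the energies, at B3LYP-D3/TZVP; ours, on the set's geometries, are the bond orders and charges, at B3LYP-D3(BJ)/def2-SVP; the set assigned the saddle point to this reaction with a trained classifier, and it reports no path followed from it at a DFT level. The data set lists this step in the opposite direction: the side told here as the reactant is the one that it lists as the product, and the barrier told here is counted from the data set's own energies of the saddle point and of that side. How high is the climb? The calculation gives a barrier in electronic energy at B3LYP-D3/TZVP in the gas phase (above the reactant as the data set optimised it on its own) that comes to 65.7 kcal/mol. For the two sides against each other it gives a reaction energy in electronic energy at B3LYP-D3/TZVP in the gas phase (between the molecules of the two sides, each as the data set optimised it on its own) that comes to -6.1 kcal/mol. For the way back it gives a 71.8 kcal/mol reverse barrier in electronic energy at B3LYP-D3/TZVP in the gas phase (above the product as the data set optimised it on its own).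

Now go through the items one by one. On the barrier: the blind forecast of 62.0 kcal/mol for the barrier in electronic energy at B3LYP-D3/TZVP in the gas phase (above the reactant as the data set optimised it on its own) was 3.7 kcal/mol too low. On the ring bond: the blind forecast of 2.20 Å for C3-C6 at the transition state was 0.29 Å too short. On the new bond to the methyl carbon: the forecast of 2.10 Å for C3-C4 was 0.05 Å too short, which counts as a hit. On the place of the transition state: the blind forecast that the transition state would be central holds: the transition state is central.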